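`CN(CCn1[c:8]c(N(C(c2nc(cn2C)NC=O)=O)C[CH:2]=[CH2:3])nc1C(N)=O)C`

The bonds to read here are C2-C8 and C3-C2: `CN(CCn1[c:8]c(N(C(c2nc(cn2C)NC=O)=O)C[CH:2]=[CH2:3])nc1C(N)=O)C>>C(=O)(c1nc2[c:8]([C@@H:2]([CH2:3])CN2C(=O)c2nc(NC=O)cn2C)n1CCN(C)C)N`. C2-C8 forms. C3-C2 turns into a single bond. In the reactant, C8 is the imidazole ring carbon that carries the open valence. C8 is bonded to the ring nitrogen with the dimethylaminoethyl chain, and to a ring carbon that bears the amide nitrogen. That amide nitrogen holds the allyl group, with C2 as the inner alkene carbon and C3 as the terminal methylene. The same nitrogen also carries a carbonyl group joined to a second imidazole ring. In the product, the open valence stands on C3, and that methylene hangs from C2 on the new ring.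

As drawn, the step is an attack of an aryl radical on an allyl group that makes a five-membered ring.

What does this leave open? How close are C2 and C8 at the saddle point, and what does the alkene bond look like there? The alkene in the reactant has C3-C2 measuring 1.33 Å at the reactant end of the path. The transition state has C2-C8 at 2.22 Å in the transition structure and a C3-C2 distance of 1.36 Å at the saddle point. The product has a C2-C8 separation of 1.50 Å at the product end and a C3-C2 distance of 1.48 Å at the product end of the path.

Now the energies. For these, gas-phase free energy (Grimme's treatment of low modes, 1 atm and 298 K) is meant, counted from the starting minimum. OrbMol v2 (a neural network potential) gave both geometries and energies. How high is the climb to that transition state? This ring closure has a barrier that comes to 3.9 kcal/mol. And where does the step finish? The ring closure carries a -29.4 kcal/mol reaction energy between the path's two minima. The path was followed from one initial conformer. The potential mimics ωB97M-V in def2-TZVPD.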